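Note to self: how far can the median of a class stand in for one of its members? I work it through on a single rearrangement and keep score at the end.

The case is `C[O:2][CH2:9][C@@:5](C)(N)[CH2:7]N>>C[O:2][C@@:5](C)(N)[CH2:9][CH2:7]N`. The reactant `C[O:2][CH2:9][C@@:5](C)(N)[CH2:7]N` has a methoxy oxygen O2 bonded to the methylene C9. C9 hangs on the quaternary carbon C5, which also bears the methylene C7. In the product `C[O:2][C@@:5](C)(N)[CH2:9][CH2:7]N` O2 is bonded to C5 itself, and C9 stands between C5 and C7. Reading the two drawings against one another: C9-C7 forms and C5-O2 forms, while C5-C7 breaks and C9-O2 breaks. The four reacting atoms O2, C9, C5 and C7 make up a ring of four atoms at the transition state.

What do the members share?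

What makes these reactions one class: C9-C7 and C5-O2 form, and C5-C7 and C9-O2 break; one reactant molecule; the RGD1 data set, computed anew at B3LYP-D3(BJ)/def2-SVP. Nothing else is shared by rule. The numbers of the class are counted over the 57 reactions of this class from the RGD1 data set that we have computed anew, each with a path of our own that joins its two ends.

Lengths come next, energies afterwards. What do the saddle points of the class look like? For the new bond to oxygen the count has a median C5-O2 length of 2.38 Å at the transition states of the class and a 90th-percentile C5-O2 length of 2.48 Å. For the two bonds that go, it has a median C5-C7 length of 2.23 Å and a 10th-percentile C9-O2 length of 1.93 Å.

How do the card's values for this reaction compare with its own saddle point? For the forming bonds, the class card's estimate of 2.16 Å for C9-C7 at the transition state, made without this reaction, came out 0.10 Å too long, and the class card's estimate of 2.38 Å for C5-O2 at the transition state, made without this reaction, came out 0.05 Å too short. For the breaking bonds, the class card's estimate of 2.23 Å for C5-C7 at the transition state, made without this reaction, came out 0.06 Å too short, and the class card's estimate of 2.18 Å for C9-O2 at the transition state, made without this reaction, came out 0.19 Å too long. The optimised saddle point itself has 2.06 Å for C9-C7 and 2.43 Å for C5-O2 and 2.29 Å for C5-C7 and 1.99 Å for C9-O2 at the transition state.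

Lengths of different bond types do not tell me directly how far each change has gone. For that I need bond orders: the bond orders are of Wiberg's kind, in the IAO basis, at B3LYP-D3(BJ)/def2-SVP. Which of the two new bonds has come further? By that measure, at the transition state, C5-O2 is less advanced than C9-C7. How do the breaking bonds stand against the forming ones? On the carbon side, C5-C7 is further along than C9-C7 at the transition state, and C9-O2 is further along than C9-C7 at the transition state. Where on the path does the saddle point lie? Here this is a central transition state.

Now the energies. Convention for what comes below: barriers are counted from the minimum at the reactant end of the path; unless something else is named they are given in electronic energy, in the gas phase, at ωB97M-V/def2-TZVP//B3LYP-D3(BJ)/def2-SVP. The anchor is a median barrier of the class of 86.7 kcal/mol in electronic energy above the minimum at the reactant end of the path. It is a median, not this reaction's barrier. Beside it stands a median reaction energy of the class of -4.1 kcal/mol in electronic energy.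

What does the card say for my reaction when my reaction is taken out of the count? In the check, the class card's estimate of 86.6 kcal/mol for the barrier in electronic energy above the minimum at the reactant end of the path at ωB97M-V/def2-TZVP//B3LYP-D3(BJ)/def2-SVP in the gas phase, made without this reaction, came out 2.0 kcal/mol too low. What is the card's own record over the class? Its scorecard is a mean absolute error of 4.1 kcal/mol for the card's own estimate of the barrier in electronic energy (the median of the other members), each member left out in turn.

Last, the case's own values. The path for this reaction has a barrier of 88.6 kcal/mol in electronic energy above the minimum at the reactant end of the path at ωB97M-V/def2-TZVP//B3LYP-D3(BJ)/def2-SVP in the gas phase. Between its two ends the calculation finds a reaction energy of -3.8 kcal/mol in electronic energy between the minima at the two ends of the path at ωB97M-V/def2-TZVP//B3LYP-D3(BJ)/def2-SVP in the gas phase.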